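Where between its two ends does the transition state of this step lie? The step as drawn: `CC(C)/[C:1]([CH:7]=[CH2:10])=[CH:2]/[CH:5]=[CH:9]\[C:6](C)=[CH2:3]>>CC(C)[C:1]1=[CH:7]/[CH2:10][CH2:3]\[C:6](C)=[CH:9]/[CH:5]=[CH:2]\1`. The step drawn here, read from left to right, is an 8 pi electrocyclic ring closure of an octatetraene. The barrier is counted from the lowest conformer of the tetraene; the reactant end of the computed path is a coiled form of the chain that lies above that conformer, so a height counted from that end is smaller and is not the barrier of the reaction.

Reading the drawing, for later me. The chain runs C10, C7, C1, C2, C5, C9, C6, C3, with double bonds drawn at C10-C7, C1-C2, C5-C9 and C6-C3. C10 and C3 are the two methylene ends, and C10-C3 is the one new bond that forms. In the drawn product, C10-C7, C1-C2, C5-C9 and C6-C3 each drop to a single bond, while C7-C1, C2-C5 and C9-C6 each rise to a double bond. The product is a ring of eight carbons. An isopropyl group sits on C1 and a methyl group on C6. C6 is the direct neighbour of the reacting end C3, and C7, the neighbour of C10, bears a hydrogen.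

Open questions: how far apart are the two ends at the saddle point, how much bond is there already, and what has happened along the chain? Does either end pick up charge on the way in?

By bond order is meant the Wiberg bond order in the IAO basis, by charge the IAO charge, at B3LYP-D3(BJ)/def2-SVP. The optimised transition state has C10-C3 at 2.32 Å at the transition state, to set beside C10-C3 at 1.53 Å at the product end of the path. C10-C3 has covered 27% of the way to its product bond order at the transition state, with a bond order of 0.30 for C10-C3.

Along the chain, the two terminal double bonds stand at a bond order of 1.56 for C10-C7 and a bond order of 1.53 for C6-C3. The two inner ones show a bond order of 1.48 for C1-C2 and a bond order of 1.52 for C5-C9. The links drawn single in the tetraene carry a bond order of 1.30 for C7-C1, a bond order of 1.33 for C2-C5 and a bond order of 1.29 for C9-C6.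

On charge, C10 starts with -0.25 e on C10 at the reactant end of the path and shows -0.24 e on C10 at the transition state. Its partner C3 starts with -0.28 e on C3 at the reactant end of the path and shows -0.26 e on C3 at the transition state.

That settles the opening question: the transition state is early.

How high is the climb, and where does the step end? For the energies, here the level is ωB97M-V/def2-TZVP//B3LYP-D3(BJ)/def2-SVP in the gas phase, energies are told in free energy (low modes after Grimme, 1 atm) and a barrier is measured from the reactant at its lowest located minimum, save where something else is named. The calculation arrives at a barrier that comes to 14.8 kcal/mol in free energy (low modes after Grimme, 1 atm) above the reactant at its lowest located minimum at ωB97M-V/def2-TZVP//B3LYP-D3(BJ)/def2-SVP in the gas phase. The closed ring completes the step with a reaction energy that comes to -16.4 kcal/mol in free energy (low modes after Grimme, 1 atm) between the reactant and the product, each at its lowest located minimum at ωB97M-V/def2-TZVP//B3LYP-D3(BJ)/def2-SVP in the gas phase.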